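`N#C[S@:1]([S:9][CH3:4])=[O:8]`

Five atoms make up the ring in which the bonds change: H4, C4, S9, S1 and O8. The reaction as drawn is `N#C[S@:1]([S:9][CH3:4])=[O:8]>>[CH2:4]=[S:9].N#C[S:1][OH:8]`. The step drawn here, read from left to right, is a syn elimination of a thiosulfinate over five centres, giving a thiocarbonyl compound and a sulfenic acid. In the reactant, S1 carries the cyano group, a double bond to O8 and a single bond to S9, and S9 carries the methyl carbon C4, which holds H4. Read around the ring, H4 is bonded to C4, C4 to S9, S9 to S1 and S1 to O8, and the link between O8 and H4 is missing from the drawn reactant. Both sulfur atoms stand in the ring, and the cyano group stands outside it on S1, where it stays on both sides of the arrow. H4-O8 forms, and H4-C4 and S9-S1 break. C4-S9 rises to a double bond, and S1-O8 drops to a single bond. On the right of the arrow the ring has gone: two molecules stand there, `[CH2:4]=[S:9]`, holding C4 and S9, and `N#C[S:1][OH:8]`, holding S1, O8 and H4. H4 thus passes from C4 to O8.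

Barriers are counted from the minimum at the reactant end of the path; unless something else is named they are given in electronic energy, in the gas phase, at B3LYP-D3(BJ)/def2-SVP. The bond orders are of Wiberg's kind, in the IAO basis. The distances to read are those from H4 to O8, from H4 to C4 and from S9 to S1. At 3% of the stretch of the path in which the bonds change the electronic energy at B3LYP-D3(BJ)/def2-SVP in the gas phase is 2.0 kcal/mol above the minimum at the reactant end of the path, with H4-O8 at 1.99 Å (bond order 0.05), H4-C4 at 1.11 Å (0.90), S9-S1 at 2.29 Å (0.70).

Where does the transition state lie on this path? The transition state lies at 52% of the stretch of the path in which the bonds change. Judged by how far the bond changes have come at the transition state, 54% on average (under 40% early, over 60% late), the transition state is central; the per cent of the stretch says where it lies on the way, which is another measure. How high is this saddle point? The climb comes out as a 15.8 kcal/mol barrier in electronic energy above the minimum at the reactant end of the path at B3LYP-D3(BJ)/def2-SVP in the gas phase, set beside a 28.7 kcal/mol barrier in electronic energy above the minimum at the reactant end of the path at ωB97M-V/def2-TZVP//B3LYP-D3(BJ)/def2-SVP in the gas phase. Do the bonds change together or one after the other? Along the path H4-C4 and H4-O8 change together, and at the transition state, H4-O8, H4-C4 and S9-S1 are about equally far along. The path has a single stage.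

The atoms to look at next are H4, on its way from C4 to O8, and S9, the sulfur atom that parts from S1. At 73% of the stretch of the path in which the bonds change the electronic energy at B3LYP-D3(BJ)/def2-SVP in the gas phase is 9.5 kcal/mol above the minimum at the reactant end of the path, with H4-O8 at 1.01 Å (bond order 0.74), H4-C4 at 1.77 Å (0.12), S9-S1 at 2.73 Å (0.17). The point at 73% of that stretch is not the path's end: its energy stands 4.0 kcal/mol above the minimum at the product end of the path. The step carries a 5.5 kcal/mol reaction energy in electronic energy between the minima at the two ends of the path at B3LYP-D3(BJ)/def2-SVP in the gas phase. A basis as small as def2-SVP describes oxidised sulfur poorly. This step's reaction energy is better taken from ωB97M-V/def2-TZVP, which on the same geometries gives +15.0 kcal/mol.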